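Which bonds are new on the product side of the step `CC(=O)[N-:2][N+:5](C)=[CH2:8].COC[CH:9]=[CH2:3]>>COC[C@H:9]1[N:2](C(C)=O)[N:5](C)[CH2:8][CH2:3]1`, which are gone, and what sits at the reacting atoms?

On the left, `[CH2:8]=[N+:5](C)[N-:2]C(C)=O` has an acetyl group on N2, a methyl group on N5 and two hydrogens on C8, a methylene end; `[CH2:3]=[CH:9]COC` has a methoxymethyl group on C9 and two hydrogens on C3, the other methylene end. The step drawn here, read from left to right, is a 1,3-dipolar cycloaddition of an azomethine imine to an alkene.

N2 carries the formal negative charge and is bonded to N5, which carries the formal positive charge and a double bond to C8. C9 and C3 are joined by a double bond, and C9 also bears one hydrogen. The right side is one neutral molecule, `COC[C@@H:9]1[CH2:3][CH2:8][N:5](C)[N:2]1C(C)=O`, a five-membered ring whose members are N2, N5, C8, C3 and C9. The new bonds are C8-C3 and N2-C9, each between an atom of one reactant and an atom of the other. C8-N5 drops to a single bond, and C3-C9 drops to a single bond. What is gone is the second bond of each of these two double bonds. In the product C9 is bonded to N2, C3, the methoxymethyl group and one hydrogen, and it is drawn with one defined configuration.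

A reaction energy is the difference between the separate, relaxed molecules of the two sides; both levels are run on one set of geometries, from B3LYP-D3(BJ)/def2-SVP; the energies are electronic, in the gas phase. This step's reaction energy reads -52.7 kcal/mol at B3LYP-D3(BJ)/def2-SVP and -53.5 kcal/mol at ωB97M-V/def2-TZVP: a shift of -0.8 kcal/mol. In this class, with 238 steps counted, the shift has its median at -1.9 kcal/mol; -2.9 kcal/mol to -0.7 kcal/mol holds eight of ten; this step, one of those counted, lies inside that span. As to a further step of the class, the class's rule gives its reaction energy at ωB97M-V/def2-TZVP as the one at B3LYP-D3(BJ)/def2-SVP less 1.9 kcal/mol; the margin is 1.2 kcal/mol (how far the span above reaches from its median); the margin is on the shift between the two levels alone, not on how accurate either level is. For this step the rule yields -52.7 kcal/mol less 1.9 kcal/mol, that is -54.6 kcal/mol, where ωB97M-V/def2-TZVP gives -53.5 kcal/mol, a gap of 1.1 kcal/mol, inside the margin.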